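How does the lactone `CC1(C)C(=O)O[C@H]1C1CCC1` fall apart, and which of its ring bonds go?

A good place to begin is the drawing, so let us take it slowly. With labels the molecule is `C[C:5]1(C)[C:8](=O)[O:2][C@H:4]1C1CCC1`. It has a four-membered lactone ring, and a cyclobutyl group hangs on that ring. The ring atoms, in drawn order, are C5, C8, O2 and C4. C5 carries two methyl groups and is bonded to the carbonyl carbon C8. C8 bears the carbonyl oxygen and is bonded to the ring oxygen O2. C4 carries one hydrogen and the cyclobutyl group, and it is bonded to O2 and C5.

Two pairs of opposite ring bonds can break, and each pair gives a path. Take the loss of carbon dioxide path: `C[C:5]1(C)[C:8](=O)[O:2][C@H:4]1C1CCC1>>C[C:5](C)=[CH:4]C1CCC1.O=[C:8]=[O:2]`. Here C5-C8 and C4-O2 break, while C5-C4 rises to a double bond and O2-C8 rises to a double bond. The fragments are the alkene `CC(C)=CC1CCC1` and `O=C=O`. Now take the loss of a ketene path (drawn from the mirror image of the lactone above, though either enantiomer can take either path): `C[C:5]1(C)[C:8](=O)[O:2][C@@H:4]1C1CCC1>>C[C:5](C)=[C:8]=O.C1CC([CH:4]=[O:2])C1`. Here C5-C4 and O2-C8 break, while C5-C8 rises to a double bond and C4-O2 rises to a double bond. The fragments are the ketene `CC(C)=C=O` and the aldehyde `O=CC1CCC1`, which keeps the cyclobutyl group. Notice that each ring bond that breaks on one path rises to a double bond on the other.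

What would one expect from these drawings? The forecaster reasoned that the cyclobutyl group on C4 would support positive character there on the loss of carbon dioxide path. It thought that the two methyl groups on C5 would help the forming double bond. It argued that the release of carbon dioxide should pull that barrier down. The forecaster judged that the ketene path would get little help from the cyclobutyl group. It reasoned that the ketene would be less stable than carbon dioxide and that this transition state would lie higher. The forecaster expected that the loss of carbon dioxide path would have the lower barrier and it guessed a size for the gap.

Unless something else is named, an energy here is an electronic energy at ωB97M-V/def2-TZVP on geometries from B3LYP-D3(BJ)/def2-SVP in the gas phase, and a barrier is counted from the reactant at its lowest located minimum. On the barriers, the blind forecast that the loss of carbon dioxide path would have the lower barrier holds: the barrier in electronic energy above the reactant at its lowest located minimum at ωB97M-V/def2-TZVP//B3LYP-D3(BJ)/def2-SVP in the gas phase on the loss of carbon dioxide path, 40.4 kcal/mol, is lower than that on the loss of a ketene path, 62.1 kcal/mol. The loss of carbon dioxide path is favoured over the loss of a ketene path, of the paths computed, and the barrier in electronic energy above the reactant at its lowest located minimum at ωB97M-V/def2-TZVP//B3LYP-D3(BJ)/def2-SVP in the gas phase of the loss of a ketene path lies 21.7 kcal/mol above that of the loss of carbon dioxide path. As for the size of the gap, the blind forecast of 10.0 kcal/mol for the gap by which the loss of carbon dioxide path would lie below the other, both barriers taken in electronic energy above the reactant at its lowest located minimum at ωB97M-V/def2-TZVP//B3LYP-D3(BJ)/def2-SVP in the gas phase, came out 11.7 kcal/mol too small. Beside these stands a second pair of barriers: the barrier in electronic energy above the reactant at its lowest located minimum at B3LYP-D3(BJ)/def2-SVP in the gas phase on the loss of carbon dioxide path, 35.5 kcal/mol, is lower than that on the loss of a ketene path, 57.0 kcal/mol. What of the products? The reaction energy in electronic energy between the separate, relaxed molecules of the two sides at ωB97M-V/def2-TZVP//B3LYP-D3(BJ)/def2-SVP in the gas phase on the loss of carbon dioxide path, -6.9 kcal/mol, is lower than that on the loss of a ketene path, 37.0 kcal/mol.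

Take the transition states next, one question at a time. By bond order is meant the Wiberg bond order in the IAO basis, by charge the IAO charge, at B3LYP-D3(BJ)/def2-SVP. How far have the breaking bonds come? The mean share of their change in bond order that the two breaking bonds have made at the transition state of the loss of a ketene path, 67%, is larger than that at the transition state of the loss of carbon dioxide path, 59%. Now look bond by bond within each path. At the transition state of the loss of carbon dioxide path, C5-C8 is less advanced than C4-O2. C5-C4 and O2-C8 are about equally far along at the transition state of the loss of a ketene path. How evenly does the change run? The synchronicity at the transition state of the loss of a ketene path, 0.97, is larger than that at the transition state of the loss of carbon dioxide path, 0.67. Where does each transition state sit on its path? The transition state of the loss of carbon dioxide path is central, and the transition state of the loss of a ketene path is late.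

That leaves the ring atoms, taken one by one. For the two carbons that carry the substituents, the charge on C4 at the transition state of the loss of carbon dioxide path, 0.11 e, is more negative than that at the transition state of the loss of a ketene path, 0.24 e, and the charge on C5 at the transition state of the loss of a ketene path, -0.11 e, is more negative than that at the transition state of the loss of carbon dioxide path, -0.06 e. At the carbonyl carbon, the charge on C8 at the transition state of the loss of carbon dioxide path, 0.57 e, is more positive than that at the transition state of the loss of a ketene path, 0.45 e. At the ring oxygen, the charge on O2 at the transition state of the loss of carbon dioxide path, -0.52 e, is more negative than that at the transition state of the loss of a ketene path, -0.45 e.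

Does the barrier go along with the charge on O2 at the transition state?

In this pair the lower barrier in electronic energy above the reactant at its lowest located minimum at ωB97M-V/def2-TZVP//B3LYP-D3(BJ)/def2-SVP in the gas phase goes with the more negative charge on O2 at the transition state.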